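What barrier and what transition state belong to the step `C[C:6]12[NH:7][CH:1]=[N:3][CH:4]1[CH2:8]2>>[H]/[N:7]=[CH:1]/[N:3]=[CH:4]\[C:6](C)=[CH2:8]`?

The forecaster pictured a concerted fragmentation of a fused bicyclic system, a pericyclic opening in which six electrons would reorganise. As drawn, the reactant joins a three-membered ring of C4, C6 and C8 to a five-membered ring of C6, N7, C1, N3 and C4, and the two rings share the C4-C6 bond. A methyl group stands on C6, N7 carries a hydrogen, and C1-N3 is the double bond of the five-membered ring. The product is an open chain: C4-C8 and C6-N7 break, C6-C8, C1-N7 and C4-N3 each rise to a double bond, and C1-N3 drops to a single bond.

The forecaster reasoned that opening both rings should help the step, and that a conjugated chain with three double bonds should help it further. It argued that breaking two sigma bonds at once should cost energy before the new pi bonds could form. One of them would be a carbon-nitrogen bond in an amidine, which the forecaster judged to be not especially weak. It concluded that the barrier should lie beneath that of a plain cyclopropane opening, because the two rings and the conjugation should assist. The forecaster expected the three-membered ring to give way readily at C4-C8. It expected C6-N7 to stretch with some reluctance. The forecaster thought that the methyl group on C6 should help the alkene character developing there. It thought that the lone pair on N7 should push toward the new double bond to C1. The forecaster concluded that the transition state should sit midway between reactant and product in its bond lengths, and that it should be central.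

Now to the energies. Barriers are counted from the minimum at the reactant end of the path; unless something else is named they are given in electronic energy, in the gas phase, at ωB97M-V/def2-TZVP//B3LYP-D3(BJ)/def2-SVP. The path has a single stage, and its saddle point carries a single imaginary frequency of 723i cm-1. The barrier in electronic energy above the minimum at the reactant end of the path in the gas phase, always with the saddle point and the minima on both sides as optimised at B3LYP-D3(BJ)/def2-SVP, comes to 53.2 kcal/mol at B3LYP-D3(BJ)/def2-SVP, 59.1 kcal/mol at M06-2X/def2-TZVP and 57.5 kcal/mol at ωB97M-V/def2-TZVP. The blind forecast of 33.0 kcal/mol for the barrier in electronic energy above the minimum at the reactant end of the path at ωB97M-V/def2-TZVP//B3LYP-D3(BJ)/def2-SVP in the gas phase was 24.5 kcal/mol too low. For the step as a whole the calculation arrives at a reaction energy in electronic energy between the minima at the two ends of the path at ωB97M-V/def2-TZVP//B3LYP-D3(BJ)/def2-SVP in the gas phase that comes to 12.5 kcal/mol.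

Next come the two breaking bonds, each followed from the reactant to the saddle point. The optimised geometries have C4-C8 measuring 1.52 Å at the reactant end of the path and C4-C8 measuring 2.19 Å at the transition state. The forecast of 2.12 Å for C4-C8 was 0.07 Å too short, which counts as a hit. The other breaking bond shows C6-N7 measuring 1.45 Å at the reactant end of the path and C6-N7 measuring 1.86 Å at the transition state. On this ring bond, the forecast of 2.00 Å for C6-N7 was 0.14 Å too long, which counts as a hit.

The electronic picture of the saddle point needs its definitions. Bond orders are Wiberg bond orders in the IAO basis and charges are IAO charges, at B3LYP-D3(BJ)/def2-SVP. Among the breaking bonds, the bond order of C6-N7 at the transition state, 0.52, is larger than that of C4-C8, 0.37. The three new double bonds stand at a C6-C8 bond order of 1.32 at the transition state, a C1-N7 bond order of 1.59 and a C4-N3 bond order of 1.46. The bond from C1 to N3 stands at a C1-N3 bond order of 1.30. For the methylene carbon, the charges read C8 with a charge of -0.29 e at the reactant end of the path and C8 with a charge of -0.41 e at the transition state. For the nitrogen that carries the hydrogen, the pair is N7 with a charge of -0.34 e at the reactant end of the path and N7 with a charge of -0.37 e at the transition state.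

How far have the two breaking bonds come? C4-C8 stands at 62% of its change in bond order, and C6-N7 stands at 48% of its change in bond order. In the imaginary mode, C4-C8 makes up 12% of the stretching of the two breaking bonds in the imaginary mode, and C6-N7 makes up 88% of the stretching of the two breaking bonds in the imaginary mode. On average the two breaking bonds stand at 55% of their change in bond order at the transition state, with a synchronicity of 0.88 at the transition state. The blind forecast that the transition state would be central holds: this is a central transition state.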